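`Clc1ccc(/[CH:8]=[S+:6]/[O-:3])cc1.FC(F)(F)[C:7]#[CH:1]>>FC(F)(F)[C:7]1=[CH:1][C@H:8](c2ccc(Cl)cc2)[S:6][O:3]1`

`Clc1ccc(/[CH:8]=[S+:6]/[O-:3])cc1.C1CC1[C:7]#[CH:1]>>Clc1ccc([C@H:8]2[S:6][O:3][C:7](C3CC3)=[CH:1]2)cc1`

Each of the two reactions drawn here, read from left to right, is a 1,3-dipolar cycloaddition of a sulfine (a thiocarbonyl oxide) to an alkyne.

One group separates these two: on C7 the trifluoromethyl member carries a trifluoromethyl group, and the cyclopropyl member carries a cyclopropyl group, bonded through a ring carbon. Note to self: the sulfine is the same molecule in both. Its chain runs C8, S6, O3. C8 carries one hydrogen and a para-chlorophenyl ring and is doubly bonded to S6; S6 is drawn with a formal positive charge, and O3, attached to S6, with a formal negative charge. The other molecule is a terminal alkyne, C1 triply bonded to C7, with a hydrogen on C1.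

Two bonds form, the same two in both members: C8-C1 joins the carbon end of the sulfine to the hydrogen-bearing alkyne carbon, and O3-C7 joins the oxygen end to the alkyne carbon that holds the varied group. Nothing drawn breaks outright. C8-S6 drops to a single bond. C1-C7, triple in the alkyne, is drawn double in the product.

The varied group therefore sits directly on a reacting atom: C7 is one end of the new O3-C7 bond. The group's own atoms take part in no drawn bond change. The chlorine stays further off, on the aryl ring. Each product is a neutral five-membered ring, running O3, S6, C8, C1, C7, with the aryl ring on C8.

For either member a barrier is the height above the separated molecules; both media use one set of geometries, optimised in the gas phase; the barriers are given in electronic energy, all of them at B3LYP-D3(BJ)/def2-SVP; two barriers that lie 1.0 kcal/mol or less apart count as too close to call. In the gas phase one finds a barrier of 8.3 kcal/mol for the trifluoromethyl member and of 9.7 kcal/mol for the cyclopropyl member, a gap of 1.4 kcal/mol with the trifluoromethyl member as the lower. In a conductor-like polarizable continuum model of acetonitrile the calculation gives 9.9 kcal/mol for the trifluoromethyl member and 12.7 kcal/mol for the cyclopropyl member: the two lie 2.8 kcal/mol apart, and the trifluoromethyl member has the lower barrier. Set against the gas phase, the conductor-like model of acetonitrile moves the trifluoromethyl member's barrier by +1.6 kcal/mol and the cyclopropyl member's by +3.0 kcal/mol; with its sign, as the cyclopropyl member's barrier less the trifluoromethyl member's, the gap reads +1.4 kcal/mol and then +2.8 kcal/mol: a move of 1.4 kcal/mol. Among 562 counted pairs that 457 reactions of the class form, the sizes of the moves have these medians: 3.0 kcal/mol for a barrier, 0.4 kcal/mol for a gap; for eight of ten gaps the move is 1.0 kcal/mol or less; among the 276 pairs with a called gap in the gas phase the order is the same in the conductor-like model of acetonitrile for 221, the other way round for 1 and too close to call for 54; this pair is among those counted. Should a further pair of this class come up, the estimate of the gap in the conductor-like model of acetonitrile is the gap in the gas phase, to within 1.0 kcal/mol in eight cases of ten; a single barrier is another matter: its median move, 3.0 kcal/mol, is at least twice the gap's, 0.4 kcal/mol; these numbers leave aside how near the continuum model comes to the truth. This pair's gap moves by 1.4 kcal/mol, beyond the allowance of 1.0 kcal/mol; the order of the two holds, with the trifluoromethyl member the lower in the gas phase as in the conductor-like model of acetonitrile.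

How often such an estimate holds was counted on some computed cases of the class; for further cases it may hold less often.

The def2-SVP basis is too small for the bonds of oxidised sulfur. On the same geometries the more reliable ωB97M-V/def2-TZVP gives gas-phase barriers of 17.0 kcal/mol for the trifluoromethyl member and 18.4 kcal/mol for the cyclopropyl member.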